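Notes to self on the ring opening of `C[C@H]1[CH2:8][N:3]=[CH:6][O:7]1` to `[CH-:6]=[N+:3]=[CH:8][C@H](C)[OH:7]`. Start with what the drawing shows. The reactant is a five-membered ring. O7 sits between C6 and the ring carbon that bears the methyl group. C6 carries one hydrogen and is doubly bonded to N3. N3 is singly bonded to C8, the saturated ring carbon that holds H8. C8 is also joined to the methyl-bearing carbon, so that carbon links C8 and O7. The labelled reaction is `C[C@@H]1[O:7][CH:6]=[N:3][CH2:8]1>>C[C@H]([OH:7])[CH:8]=[N+:3]=[CH-:6]`.

Three bonds change as drawn. O7-H8 forms. C6-O7 breaks, which opens the ring. C8-H8 breaks. In the product O7 is a hydroxyl oxygen on the methyl-bearing carbon, C8 is drawn doubly bonded to N3, N3 has a formal positive charge and C6 a formal negative one. The reacting atoms form a ring of five atoms in the transition state.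

What would one expect from the structures alone? The forecaster reasoned that the charge-separated product should lie high in energy, so the barrier should be large and the transition state should look like the product. The forecaster thought that stretching the ring carbon-oxygen bond would be the easier part, since it would put negative charge on O7 and positive charge across N3 and C6. The forecaster argued that O7 would then be basic enough to take H8 from C8. Moving H8 at the outset would, in the forecaster's view, leave unsupported carbanion character on C8. The forecaster expected one transition state with two recognizable stages: ring cleavage, then the hydrogen hop.

Two conventions before any number. For the energies, the level is B3LYP-D3(BJ)/def2-SVP in the gas phase and the energies are given in electronic energy, unless something else is named; a barrier is counted from the minimum at the reactant end of the path. For the bonds, by bond order is meant the Wiberg bond order in the IAO basis.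

Now along the path from the reactant end. The thing to look at near the start of the stretch is where H8 stands between C8 and O7, and what the ring bond to O7 looks like: at 4% of the stretch of the path in which the bonds change the electronic energy at B3LYP-D3(BJ)/def2-SVP in the gas phase is 43.5 kcal/mol above the minimum at the reactant end of the path, with O7-H8 at 1.76 Å (bond order 0.07), C6-O7 at 1.42 Å (1.03), C8-H8 at 1.23 Å (0.84).

Where does the top lie? The calculation says that the transition state comes at 23% of the stretch of the path in which the bonds change. How high is it? The calculation gives a barrier of 89.0 kcal/mol in electronic energy above the minimum at the reactant end of the path at B3LYP-D3(BJ)/def2-SVP in the gas phase. With the second functional on the same geometry it gives a barrier of 89.4 kcal/mol in electronic energy above the minimum at the reactant end of the path at ωB97M-V/def2-TZVP//B3LYP-D3(BJ)/def2-SVP in the gas phase. On the height, the blind forecast of 65.0 kcal/mol for the barrier in electronic energy above the minimum at the reactant end of the path at B3LYP-D3(BJ)/def2-SVP in the gas phase came out 24.0 kcal/mol too low. On the place of the top, the blind forecast that the transition state would be late does not hold: judged by how far the bond changes have come, the transition state is central.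

Which bond moves when? For the two bonds to H8, along the path C8-H8 and O7-H8 change together. For the ring bond, along the path C6-O7 lags behind C8-H8. The markers for the hydrogen and the ring bond: O7-H8 is half changed at 20% of the stretch of the path in which the bonds change, and C6-O7 is half changed at 62% of that stretch. On the sequence, the blind forecast that C6-O7 would change before O7-H8 along the path does not hold: along the path O7-H8 changes before C6-O7. On the shape of the path, the forecast that the path would run in two stages does not hold: the path has a single stage.

What remains is the product end of the stretch. Look at the distance from C6 to O7 and at what is left between C8 and H8: at 99% of the stretch of the path in which the bonds change the electronic energy at B3LYP-D3(BJ)/def2-SVP in the gas phase is 66.4 kcal/mol above the minimum at the reactant end of the path, with O7-H8 at 0.97 Å (bond order 0.86), C6-O7 at 2.23 Å (0.17), C8-H8 at 2.61 Å (0.00).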